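Which bonds change in `CC[C:8](/[CH:7]=[N:9]/c1ccc(C)cc1)=[N+:5]=[N-:4]>>CC[c:8]1[cH:7][n:9](-c2ccc(C)cc2)[n:4][n:5]1`, and how far apart do the two sides of this step lie?

The bond to be made is N9-N4, and the drawing has no bond to be broken. The step drawn here, read from left to right, is a ring closure of an alpha-diazoimine to a 1,2,3-triazole. On the left stands one open-chain molecule. Its diazo unit is a chain of three atoms, C8, N5 and N4, joined by two double bonds, with a formal positive charge on N5 and a formal negative charge on the terminal nitrogen N4. C8 is tied by a single bond to C7, and C7 carries a double bond to the imine nitrogen N9, so N4 and N9 stand at the two ends of a chain of five atoms. An ethyl group sits on C8, C7 bears one hydrogen, and a para-tolyl group sits on N9. On the right stands one molecule as well. The new N9-N4 bond closes a ring of five atoms, and N4 stands in it between N5 and N9. In a Kekulé drawing of the product, C7-C8 rises to a double bond, and N9-C7 and C8-N5 each drop to a single bond. The product carries no formal charge at N5 or N4.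

For both reaction energies the reactant side's energy is taken off the product side's: a difference between the minima at the two ends of the path; the class is one in which one molecule becomes another; the level is B3LYP-D3(BJ)/def2-SVP in the gas phase, for geometries and harmonic frequencies too; free energies are for ideal gases at 298.15 K, each species at 1 atm; the entropy term of a correction is minus that temperature times the change of entropy, so a loss of entropy gives it a plus sign. For this step the calculation gives a reaction energy of -21.2 kcal/mol in electronic energy and of -16.6 kcal/mol in free energy: its correction is +4.6 kcal/mol. This correction is made of +1.3 kcal/mol in zero-point energy and thermal enthalpy and +3.3 kcal/mol in the entropy term. Over all 676 computed steps in which one molecule becomes another, whatever their class, none larger than 25 non-hydrogen atoms, the median of the corrections is +0.7 kcal/mol and four in five fall between -1.7 kcal/mol and +3.7 kcal/mol; for any such step of a class not counted here the rule by the count of molecules lets the electronic reaction energy stand as the estimate; margin 3.7 kcal/mol. Among 39 counted steps of this class the median correction is +3.4 kcal/mol; +2.9 kcal/mol to +3.9 kcal/mol holds four in five; this step's own correction lies over that range. On a further step of the class the estimate of the reaction energy in free energy is its electronic reaction energy plus 3.4 kcal/mol, with a margin of 0.5 kcal/mol, that range's farthest reach from its median, which covers at least four in five of the counted steps; the two margins come from how far the corrections scatter; the error of the level itself is in neither. On this step the rule by the count of molecules adds nothing: -21.2 kcal/mol against -16.6 kcal/mol computed, 4.6 kcal/mol apart, outside the count's margin of 3.7 kcal/mol. With the class known, -21.2 kcal/mol plus 3.4 kcal/mol comes to -17.8 kcal/mol, which leaves 1.2 kcal/mol to the computed -16.6 kcal/mol, outside the class's margin of 0.5 kcal/mol; of the two the class's rule lands nearer.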